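The reactant side holds one open chain: an aldehyde group on a quaternary carbon that also bears a methyl group and an amino group, joined through a methylene group to an isopropyl end.

`CC(N)([CH:2]=[O:3])[CH2:9][CH:5](C)[CH3:8]>>CC1(N)[CH:2]([OH:3])[CH2:9]1.C[CH:5]=[CH2:8]`

Read from the drawing, C9-C2 forms and O3-H8 forms, while C5-C9 breaks and C8-H8 breaks; the reacting atoms make a ring of six atoms at the transition state. The products are an aminocyclopropanol and propene, and where the path ends, the product molecules lie side by side in one complex.

In the order reactant end of the path, transition state, product end, the bonds that change have these Wiberg orders (IAO basis, at B3LYP-D3(BJ)/def2-SVP): C9-C2 0.01, 0.56, 0.95; O3-H8 0.00, 0.32, 0.82; C5-C9 1.00, 0.33, 0.00; C8-H8 0.96, 0.56, 0.03; C5-C8 1.01, 1.33, 1.93; C2-O3 1.93, 1.35, 1.00.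

C5-C9 ties the methylene group to the branching carbon of the isopropyl end, and O3-H8 joins the aldehyde oxygen to a hydrogen of a methyl group. In the calculation, of the bonds that form or break, C5-C9, which breaks, has come furthest at the transition state, 67% of its change in bond order, and O3-H8, which forms, least, 38%.

A synchronicity of 1 would mean that the bonds that form or break (C9-C2, O3-H8, C5-C9 and C8-H8) have all gone through the same share of their change in bond order at the transition state; it is 0.85, and the bonds that only change their order are not counted in it.

The IAO charges on the named atoms, at B3LYP-D3(BJ)/def2-SVP, in e, again at the reactant end of the path, the transition state and the product end: C9 -0.23, -0.31, -0.31; C5 -0.08, -0.01, -0.10; C8 -0.38, -0.42, -0.31; H8 0.12, 0.24, 0.34; O3 -0.38, -0.49, -0.53; C2 0.24, 0.13, 0.04.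

C2 and O3 are the carbon and the oxygen of the aldehyde group, which is drawn as a carbinol carbon with its hydroxyl group in the cyclopropane product. By the computed charges, on the way to the transition state C2 and O3 have become more negative by 0.11 e and 0.11 e: the two largest such shifts among the named atoms.

H8 sits on the methyl carbon C8 in the reactant and on the oxygen O3 in the product. For this hydrogen, on the way to the transition state H8 has become more positive by 0.12 e: the largest such shift among the named atoms.

The Wiberg orders of an atom's own changing bonds, summed at the reactant end of the path, then at the transition state, then at the product end: C2 (C9-C2 and C2-O3): 1.94, 1.91, 1.95, with less than 0.10 between the three; O3 (O3-H8 and C2-O3): 1.93, 1.67, 1.82, with its lowest value at the transition state; H8 (O3-H8 and C8-H8): 0.96, 0.88, 0.85, with a value at the transition state that is neither its lowest nor its highest by as much as 0.10.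

For the passage of the aldehyde chain through the ring of six atoms the calculation finds a barrier in electronic energy above the minimum at the reactant end of the path at ωB97M-V/def2-TZVP//B3LYP-D3(BJ)/def2-SVP in the gas phase that comes to 85.5 kcal/mol.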